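`C/[N+:2]([CH2-:4])=[CH:1]/[C:8](C)=O.CO[CH:7]=[CH2:5]`

An acetyl group sits on C1 of the ylide and a methyl group on the neighbouring N2, while a methoxy group sits on C7 of the alkene, as the reaction shows: `C/[N+:2]([CH2-:4])=[CH:1]/[C:8](C)=O.CO[CH:7]=[CH2:5]>>CO[C@@H:7]1[CH2:4][N:2](C)[C@H:1]([C:8](C)=O)[CH2:5]1`. The step drawn here, read from left to right, is a 1,3-dipolar cycloaddition of an azomethine ylide to an alkene. The dipole spans C1, N2 and C4: C1 is a methine carbon double-bonded to N2, N2 bears the formal positive charge, and C4 is a methylene end with the formal negative charge. The alkene, methyl vinyl ether, has its double bond C5-C7 between a terminal methylene carbon, C5, and C7, which carries one hydrogen and the ether oxygen. Two bonds form: C1-C5 joins the acetyl-bearing carbon of the dipole to the methylene end of the alkene, and C4-C7 joins the methylene end of the dipole to the methoxy-bearing carbon. C5-C7 drops to a single bond. The double bond from N2 to C1 is drawn single in the product, and N2 and C4 carry no formal charge there. The product is a pyrrolidine, a five-membered ring with one nitrogen atom, whose new stereocentres are C1, bearing the acetyl group, and C7, bearing the methoxy group. The transition state is exo, the reference group being the methoxy group, and s-cis at the carbonyl group on C1. Both barriers count from the separated molecules, at B3LYP-D3(BJ)/def2-SVP, with geometries and harmonic frequencies of that level, as ideal gases at 298.15 K and 1 atm each; in this class two molecules meet at the saddle point. The Gibbs free energy of activation is the electronic barrier plus the changes in zero-point energy and thermal enthalpy, plus the entropy term, which is minus the temperature times the change in entropy. This step shows 5.2 kcal/mol as electronic barrier and 19.7 kcal/mol in free energy, hence a correction of +14.5 kcal/mol. By itself the entropy term is +13.9 kcal/mol: two molecules that moved freely are one unit at the saddle point, and that motion is now vibration. In the 170 steps counted for this class the median correction is +14.3 kcal/mol, four in five from +13.3 kcal/mol to +15.2 kcal/mol; this step's correction lies inside that range. Add 14.3 kcal/mol to a further step's electronic barrier to estimate its barrier in free energy; of the class's counted steps at least four in five lay within the margin, 1.0 kcal/mol. 5.2 kcal/mol plus 14.3 kcal/mol makes 19.5 kcal/mol; computed: 19.7 kcal/mol; the gap, 0.2 kcal/mol, lies inside the margin.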